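`CC[C:7]#[N+:1][N-:3]C.c1cncc([C:9]#[CH:5])c1`

Five reacting atoms make up the ring in which the bonds change: C7, N1, N3, C5 and C9. The reaction as drawn is `CC[C:7]#[N+:1][N-:3]C.c1cncc([C:9]#[CH:5])c1>>CC[c:7]1[n:1][n:3](C)[cH:5][c:9]1-c1cccnc1`. The step drawn here, read from left to right, is a 1,3-dipolar cycloaddition of a nitrile imine to an alkyne.

Take the left-hand molecule atom by atom. C7 carries an ethyl group and stands in a triple bond to N1, which bears the positive formal charge. N3, joined to N1, bears the negative formal charge and a methyl group. C7 and N3 are the two ends of this three-atom chain.

In the right-hand molecule, C9 carries the pyridine ring and stands in a triple bond to C5, which carries the terminal hydrogen. C9 and C5 are the two carbons that meet the ends of the chain.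

Two bonds form, C7-C9 and N3-C5. N1 gains no new partner. In the drawn product, C7 still carries the ethyl group, N3 the methyl group, C9 the pyridine ring and C5 its hydrogen, and the chain and the two alkyne carbons now stand in one ring.

The structures leave open where the highest point stands, how high it is and how the two new bonds share the work. For the energies that answer this, the setting, unless another is named: electronic energy, B3LYP-D3(BJ)/def2-SVP, the gas phase, with a barrier measured from the complex of the two partners. The charges are IAO charges and the bond orders are of Wiberg's kind, in the IAO basis.

Where on the path does the transition state lie? The transition state lies at 23% of the stretch of the path in which the bonds change. The atoms to look at there are C7 facing C9 and N3 facing C5. Once 23% of the stretch of the path in which the bonds change lies behind, the electronic energy at B3LYP-D3(BJ)/def2-SVP in the gas phase has come to 8.7 kcal/mol above the complex of the two partners; C7-C9 measures 2.44 Å (bond order 0.18), N3-C5 measures 2.26 Å (0.24).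

How high is the barrier of the step? The calculation gives a barrier that comes to 8.7 kcal/mol above the complex of the two partners, in electronic energy at B3LYP-D3(BJ)/def2-SVP in the gas phase. Beside it stands a barrier that comes to 10.6 kcal/mol above the complex of the two partners, in electronic energy at ωB97M-V/def2-TZVP//B3LYP-D3(BJ)/def2-SVP in the gas phase.

Does the transition state count as early or late by the two forming bonds? The two forming bonds have made 16% of their change in bond order at the transition state, on average: by that measure (under 40% early, over 60% late) it is early; where it lies on the way, in per cent of the stretch, is another measure.

Do N3-C5 and C7-C9 change together or one after the other? Along the path N3-C5 and C7-C9 change together. In the same way of counting, C7-C9 has made half of its change by 55% of the stretch of the path in which the bonds change, and N3-C5 has made half of its change by 51% of that stretch. Along the path the bonds change in one stage.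

What do C7-C9 and N3-C5 measure on the far side of the barrier? Once 74% of the stretch of the path in which the bonds change lies behind, the electronic energy at B3LYP-D3(BJ)/def2-SVP in the gas phase has come to 46.6 kcal/mol below the complex of the two partners; C7-C9 measures 1.77 Å (bond order 0.92), N3-C5 measures 1.66 Å (0.96).

At 74% of that stretch the path is not yet at its end: the energy there lies 58.2 kcal/mol above the minimum at the product end of the path. The step comes with a -104.8 kcal/mol reaction energy between the minima at the two ends of the path, in electronic energy at B3LYP-D3(BJ)/def2-SVP in the gas phase.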